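`COc1ccc([C:1]2=[C:5](C)[CH2:7][N:2]=[N:3][CH2:4]2)cc1>>COc1ccc([C:1]([C:5](C)=[CH2:7])=[CH2:4])cc1.[N:2]#[N:3]`

`CCOC(=O)[C:1]1=[C:5](C)[CH2:7][N:2]=[N:3][CH2:4]1>>CCOC(=O)[C:1]([C:5](C)=[CH2:7])=[CH2:4].[N:2]#[N:3]`

Each of the two reactions drawn here, read from left to right, is a retro-Diels-Alder loss of dinitrogen from a 3,6-dihydropyridazine to a diene.

One change between the two drawings: C1 carries a 4-methoxyphenyl group in the 4-methoxyphenyl member and an ethoxycarbonyl group in the ethoxycarbonyl member. Everything else is drawn alike. Each reactant is a six-membered ring with two adjacent nitrogens joined by a double bond, plus one carbon-carbon double bond. Going round the ring: C1, C5, C7, N2, N3, C4, and back to C1. C5 bears a methyl group; C7 and C4 are methylene carbons, each bonded to a ring nitrogen.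

In both members C7-N2 and C4-N3 break, and the two nitrogens leave as dinitrogen. No bond forms between atoms that were apart. Among the carbons, C1-C5 drops to a single bond, while C7-C5 and C1-C4 each rise to a double bond. N3-N2 rises to a triple bond.

The changed group sits directly on C1. No bond to that group breaks, and C1 keeps C4 and C5 as neighbours; only the orders of those two bonds change. C1 stands next to C4, one of the two carbons whose bond to nitrogen breaks. In the 4-methoxyphenyl member a benzene ring is attached to C1, with the methoxy group at the opposite ring position; in the ethoxycarbonyl member it is the carbonyl carbon of an ethyl ester.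

Products: dinitrogen and an open-chain diene along C4, C1, C5, C7, with methylene ends at C4 and C7, the methyl group on C5 and the varied group still on C1.

Every barrier below is an electronic energy in the gas phase; both levels use one set of geometries, optimised at B3LYP-D3(BJ)/def2-SVP; which barrier is the lower is said only for gaps over 1.0 kcal/mol; both members' barriers are counted from the reactant at its lowest located minimum.

At M06-2X/def2-TZVP one finds a barrier of 14.0 kcal/mol for the 4-methoxyphenyl member and of 12.7 kcal/mol for the ethoxycarbonyl member: the ethoxycarbonyl member has the lower barrier, by 1.3 kcal/mol.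

The 4-methoxyphenyl member's barrier stands at 15.1 kcal/mol and the ethoxycarbonyl member's at 14.2 kcal/mol at ωB97M-V/def2-TZVP: 0.9 kcal/mol apart, and so too close to call.

Going from M06-2X/def2-TZVP to ωB97M-V/def2-TZVP, the barrier of the 4-methoxyphenyl member moves by +1.1 kcal/mol, that of the ethoxycarbonyl member by +1.5 kcal/mol; the gap, the ethoxycarbonyl member's barrier less the 4-methoxyphenyl member's, goes from -1.3 kcal/mol to -0.9 kcal/mol: a move of 0.4 kcal/mol.

Over 315 counted pairs, made of 253 reactions of this class, a gap moves by 0.2 kcal/mol in the median where a barrier moves by 1.1 kcal/mol (sizes alone), and by 0.3 kcal/mol or less in eight pairs of ten; of the 146 pairs whose gap is called at M06-2X/def2-TZVP, the order at ωB97M-V/def2-TZVP is the same in 133, the reverse in none and too close to call in 13; the count takes in this pair too.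

Turning to a further pair of the class, carry the gap over from M06-2X/def2-TZVP to ωB97M-V/def2-TZVP unchanged and allow 0.3 kcal/mol, which covers eight cases of ten; a single barrier is another matter: its median move, 1.1 kcal/mol, is at least twice the gap's, 0.2 kcal/mol; how true either level is lies outside these numbers.

With 0.4 kcal/mol, the move of this pair's gap lies beyond the allowance of 0.3 kcal/mol; the order of the two is called at M06-2X/def2-TZVP and too close to call at ωB97M-V/def2-TZVP.

How often such an estimate holds was counted on some computed cases of the class; for further cases it may hold less often.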